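`C=C/[CH:9]=[CH:2]\[CH:8]=[CH:5]/[CH2:1]c1ccc(F)cc1>>C=C[CH2:9]/[CH:2]=[CH:8]\[CH:5]=[CH:1]\c1ccc(F)cc1`

`C=C/[CH:9]=[CH:2]\[CH:8]=[CH:5]/[CH2:1]C1CCC1>>C=C[CH2:9]/[CH:2]=[CH:8]\[CH:5]=[CH:1]\C1CCC1`

One class holds both reactions shown: taken from left to right as drawn, either one is a [1,5]-sigmatropic hydrogen shift.

The single change between the two structures is the group on C1: the 4-fluorophenyl member carries a benzene ring there, with its fluorine para to the ring carbon bonded to C1, and the cyclobutyl member carries a four-membered carbon ring, bonded through one ring carbon. On the left-hand side of each reaction stands an open carbon chain with three double bonds, each separated from the next by one single bond: a terminal vinyl unit joined to C9, then C2-C9, then C5-C8. C1 is a methylene carbon bonded to C5, and it holds H1 and the group. On the right-hand side stands an open chain in which C9 is a methylene carbon holding the former H1 and the vinyl unit. H1-C9 forms and H1-C1 breaks. C1-C5 rises to a double bond, and C8-C2 rises to a double bond. C5-C8 drops to a single bond, and C2-C9 drops to a single bond. On both sides the changed group sits directly on C1, an atom whose bonds change: on a saturated carbon on the left, on a chain-end alkene carbon on the right. C9 lies four bonds from C1 along the chain.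

Reactants and products keep the structures optimised at B3LYP-D3(BJ)/def2-SVP, at whichever level their energy is computed; gas phase and electronic energy are common to the four reaction energies; two reaction energies within 1.0 kcal/mol of each other are too close to call; otherwise the more negative one is named as the lower; either member's reaction energy is a difference between the reactant and the product, each at its lowest located minimum: right-hand side less left-hand side.

At B3LYP-D3(BJ)/def2-SVP the reaction energy of the 4-fluorophenyl member is 0.8 kcal/mol and that of the cyclobutyl member 4.9 kcal/mol; the difference comes to 4.1 kcal/mol, and the lower value belongs to the 4-fluorophenyl member.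

The 4-fluorophenyl member has a reaction energy of 0.5 kcal/mol at ωB97M-V/def2-TZVP, the cyclobutyl member one of 2.6 kcal/mol: a difference of 2.1 kcal/mol, and the 4-fluorophenyl member lies lower.

The difference, the cyclobutyl member's reaction energy less the 4-fluorophenyl member's, is itself a reaction energy: that of a formal exchange, the cyclobutyl member's reaction run forwards and the 4-fluorophenyl member's run backwards.

On going from B3LYP-D3(BJ)/def2-SVP to ωB97M-V/def2-TZVP the reaction energy of the 4-fluorophenyl member shifts by -0.3 kcal/mol, the one of the cyclobutyl member by -2.3 kcal/mol; the difference reads +4.1 kcal/mol at B3LYP-D3(BJ)/def2-SVP and +2.1 kcal/mol at ωB97M-V/def2-TZVP and so changes by 2.0 kcal/mol.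

The count for this class covers 243 pairs built from 139 reactions: the median sizes are 1.9 kcal/mol for the shift of a reaction energy and 0.7 kcal/mol for the change of a difference; in eight pairs out of ten the change stays at 1.9 kcal/mol or less; a lower member is named at B3LYP-D3(BJ)/def2-SVP in 143 pairs; at ωB97M-V/def2-TZVP that member stays lower in 106, gives way in none, and the call is too close in 37; this pair was itself counted for the class.

For one more pair from the class, take the difference as it stands at B3LYP-D3(BJ)/def2-SVP and use that value at ωB97M-V/def2-TZVP: eight pairs out of ten stay within 1.9 kcal/mol; of the 143 ranked pairs the ranking survives in 106; a difference changes by 0.7 kcal/mol in the median, a reaction energy on its own shifts by 1.9 kcal/mol: at least twice as much; what is measured is the change of level, not the error of either level.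

For this pair the rule is off by 2.0 kcal/mol, a miss outside the 1.9 kcal/mol that covers eight pairs in ten; the ranking is the same both times: the 4-fluorophenyl member lies lower at B3LYP-D3(BJ)/def2-SVP and at ωB97M-V/def2-TZVP.

How often such an estimate holds was counted on some computed cases of the class; for further cases it may hold less often.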